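How high is the barrier for `c1c(cc(C(F)(F)F)n2nc(c(c12)Cl)C(N1CCC2([C:2](=[CH:4]1)[O:6][CH2:1][CH:5]=[CH2:9])OCC1(CC1)CO2)=O)C1CC1>>c1(C(N2CCC3([C:2]([C@@H:4]2[CH2:9][CH:5]=[CH2:1])=[O:6])OCC2(CO3)CC2)=O)c(Cl)c2n(n1)c(C(F)(F)F)cc(C1CC1)c2`, and how long are the two changing bonds at the saddle point?

The forecaster thought of a single concerted shift that would turn the enol ether into a ring ketone at C2. In kind, the step is the Claisen rearrangement of an allyl enol ether. In the drawn reactant O6 links C2 to an allyl chain of C1, C5 and C9, with one double bond between C2 and C4 and another between C5 and C9. In the drawn product C9 is bonded to C4, O6 is a ketone oxygen on C2, and the double bond lies between C5 and C1.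

The forecaster judged the unsubstituted parent ether a fair yardstick for the barrier. The forecaster reasoned that the oxygens on the spiro ketal carbon at C2 should slightly destabilise any charge build-up, but that substitution at C2 should help by weakening the allyl-oxygen bond. The amide nitrogen at C4 was mistakenly thought to make that terminus more nucleophilic (such a nitrogen does that for the far carbon, here C2), while the acyl group should draw much of its lone pair away. C4 should also pay some cost for pyramidalising within the ring. The ring should hold the enol ether in a suitable geometry, so little reorganisation should be needed. The forecaster concluded that these effects should largely offset one another, leaving a small net lowering from the parent's value.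

For the geometry, the forecaster expected bond breaking to run ahead of bond making. The forecaster expected C1-O6 to stretch a little beyond its value in the parent system, since the donor-substituted enol ether fragment should stabilise the loosening. The forecaster expected C9-C4 to remain long, given the substituted terminus at C4.

Now for the numbers. The origin of the structures and energies is OrbMol v2, a neural network potential. Throughout, gas-phase electronic energy is meant, measured from the starting minimum. For the whole step the calculation yields a -15.2 kcal/mol reaction energy, between the minima at either end. For the climb to the saddle point it finds a 26.1 kcal/mol barrier. The blind guess of 28.0 kcal/mol for the barrier lies 1.9 kcal/mol over the calculated value. The path was followed from one starting conformer.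

Next, the bonds. Here the bond orders are Wiberg values, computed with GFN2-xTB. On the enol side the transition state has a bond order of 1.39 for C2-C4 at the saddle and a bond order of 1.41 for O6-C2. On the allyl side it has a bond order of 1.40 for C5-C1 and a bond order of 1.53 for C9-C5. For the bonds drawn as breaking and forming, the same structure has a bond order of 0.40 for C1-O6 and a bond order of 0.31 for C9-C4.

Turn now to the carbon-oxygen bond. The reactant has C1-O6 measuring 1.44 Å at the path's start, and the saddle point has C1-O6 measuring 1.94 Å in the transition structure. The guess of 2.02 Å for C1-O6 is 0.08 Å longer than the calculated value.

The new carbon-carbon bond remains. The product has C9-C4 of length 1.54 Å at the path's product end, and the saddle point has C9-C4 measuring 2.23 Å at the transition state. The forecast of 2.30 Å for C9-C4 is 0.07 Å longer than the calculated value. The potential stands in for ωB97M-V in def2-TZVPD. To agree with DFT on similar steps, the energy of the saddle point was lowered by three tenths of a kcal/mol.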